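Take the drawn reaction in front of you: `[BH3-:9][NH3+:3].C/[N:5]=[CH:2]/c1cccc(F)c1>>[BH2:9][NH2:3].C[NH:5][CH2:2]c1cccc(F)c1`. What sits on the reacting atoms? On the left, B9 carries three hydrogens, H9 among them, and a formal negative charge. Its neighbour N3 carries three hydrogens as well, H3 among them, and a formal positive charge. On the other molecule, N5 bears a methyl group and is doubly bonded to C2, and C2 bears one hydrogen and a meta-fluorophenyl ring. As drawn, from left to right, this step is a transfer of two hydrogens from an amine borane to an imine. Partner A is `[BH3-:9][NH3+:3]`, which bears H9, N3, H3 and B9, and partner B is `C/[N:5]=[CH:2]/c1cccc(F)c1`, which bears C2 and N5.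

Which bonds must change? You can read that off the two sides: H3-N5 and H9-C2 form, H3-N3 and B9-H9 break, and C2-N5 drops to a single bond. Notice that H9 leaves boron and lands on carbon, while H3 leaves one nitrogen and lands on the other.

What would you guess before any calculation? The forecaster reasoned that the bond from boron to H9 would be weak and easily stretched. It expected B9-H9 to be further along than H9-C2 at the transition state, with H9-C2 still long. It guessed a figure for each of these two bonds, and it guessed a figure for the barrier too.

Now go to the transition state. How long are the four bonds there? The optimised structure has 1.27 Å for H3-N5 and 1.63 Å for H9-C2 and 1.31 Å for H3-N3 and 1.33 Å for B9-H9 at the transition state. To place these, you have B9-H9 at 1.23 Å at the reactant end of the path and H9-C2 at 1.11 Å at the product end of the path. For the bond at boron, the blind forecast of 1.38 Å for B9-H9 at the transition state was 0.05 Å too long, which counts as a hit. The forecast of 1.45 Å for H9-C2 was 0.18 Å too short.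

The saddle point has a single imaginary frequency of 1274i cm-1. Which atoms carry that motion? Of the stretching of the four forming and breaking bonds in the imaginary mode, H3-N3 makes up 45%, and of the stretching of the four forming and breaking bonds in the imaginary mode, H3-N5 makes up 40%. And the bonds to H9? Of the stretching of the four forming and breaking bonds in the imaginary mode, B9-H9 makes up 5%, and of the stretching of the four forming and breaking bonds in the imaginary mode, H9-C2 makes up 9%.

Let us fix a measure: by bond order is meant the Wiberg bond order in the IAO basis, by charge the IAO charge, at B3LYP-D3(BJ)/def2-SVP. Now, how far has each bond come? Around H9, B9-H9 has made 34% of its change in bond order at the transition state, and H9-C2 has made 29% of its change in bond order. The blind forecast that B9-H9 would be further along than H9-C2 at the transition state stays open: the calculation does not settle it. Around H3, H3-N3 and H3-N5 are about equally far along at the transition state. What of the two bonds between the heavy atoms? The optimised structure has a C2-N5 bond order of 1.47 at the transition state and a B9-N3 bond order of 0.94. The four forming and breaking bonds have made 38% of their change in bond order on average, and the saddle point is early. The path has a single stage.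

How high is the barrier? What follows is electronic energy at ωB97M-V/def2-TZVP on geometries from B3LYP-D3(BJ)/def2-SVP in the gas phase wherever nothing else is named, with each barrier counted from the separated molecules. What you get is a barrier in electronic energy above the separated molecules at ωB97M-V/def2-TZVP//B3LYP-D3(BJ)/def2-SVP in the gas phase that comes to 14.0 kcal/mol. The blind forecast of 22.0 kcal/mol for the barrier in electronic energy above the separated molecules at ωB97M-V/def2-TZVP//B3LYP-D3(BJ)/def2-SVP in the gas phase was 8.0 kcal/mol too high.

What does it cost to bend each partner into shape? The electronic distortion energy of partner A at B3LYP-D3(BJ)/def2-SVP in the gas phase, 34.6 kcal/mol, is larger than that of partner B, 8.5 kcal/mol. The 34.6 kcal/mol of electronic energy to distort partner A, the 8.5 kcal/mol of electronic energy to distort partner B and the electronic interaction energy of -36.2 kcal/mol between them add up to the barrier of 6.9 kcal/mol in electronic energy above the separated molecules at B3LYP-D3(BJ)/def2-SVP in the gas phase. Which way round do the frontier orbitals pair up? The gap from the HOMO of partner B to the LUMO of partner A at B3LYP-D3(BJ)/def2-SVP, 7.0 eV, is larger than the gap from the HOMO of partner A to the LUMO of partner B at B3LYP-D3(BJ)/def2-SVP, 5.8 eV.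

Where does the step end? It ends with a reaction energy in electronic energy between the separate, relaxed molecules of the two sides at ωB97M-V/def2-TZVP//B3LYP-D3(BJ)/def2-SVP in the gas phase that comes to -25.7 kcal/mol.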